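`C[C:2]1(C)[C:7](=O)[O:8][C@@H:6]1c1ccc(Br)cc1`

Which bonds change in this reaction, and between which labelled atoms? C6 bears a hydrogen and a para-bromophenyl group, and C2, its neighbour in the ring, bears two methyl groups and no hydrogen. C7 is a carbonyl carbon with its exocyclic oxygen, and O8 is the ring oxygen, bonded to both C7 and C6. The reaction as drawn is `C[C:2]1(C)[C:7](=O)[O:8][C@@H:6]1c1ccc(Br)cc1>>C[C:2](C)=[C:7]=O.Brc1ccc([CH:6]=[O:8])cc1`. The step drawn here, read from left to right, is a [2+2] cycloreversion of a beta-lactone to a ketene and a carbonyl compound.

The lactone ring of the reactant `C[C:2]1(C)[C:7](=O)[O:8][C@@H:6]1c1ccc(Br)cc1` has four atoms, running C2, C7, O8, C6 and back to C2. The ester group lies inside this ring: C7 carries the carbonyl oxygen outside the ring and the single-bonded O8 inside it. C2 has four carbon partners: the two methyl carbons, C7 and C6. C6 has four different partners: its hydrogen, the aryl group, O8 and C2. It is the one stereocentre of the molecule, and the structure is drawn with a definite configuration there. In the aryl group, the bromine stands para to the ring carbon attached to C6, and the bonds of this group stay as drawn.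

Two bonds break, C2-C6 and O8-C7. These two bonds lie opposite each other in the four-membered ring, so the ring is cut into two pairs of atoms, C2 with C7 and C6 with O8. C2-C7 rises to a double bond, and C6-O8 rises to a double bond. C2 now bears its two methyl groups and a double bond to C7, and C7 keeps its double bond to oxygen as well, which gives the cumulated carbon-carbon-oxygen chain of the ketene `CC(C)=C=O`. C6 now bears its hydrogen, the aryl group and a double bond to O8, as the aldehyde carbon of `O=Cc1ccc(Br)cc1`.

In this class one molecule passes through the saddle point; level, geometries and harmonic frequencies: B3LYP-D3(BJ)/def2-SVP; an ideal gas, 298.15 K, 1 atm; barriers count from the reactant at its lowest located minimum. A Gibbs free energy of activation adds to the electronic barrier the changes in zero-point energy, thermal enthalpy and, times minus the temperature, entropy. This reaction's barrier: 51.3 kcal/mol in electronic energy, 47.6 kcal/mol in free energy; the correction is -3.7 kcal/mol. The entropy term alone comes to -0.9 kcal/mol: a single molecule keeps its translation and nearly all its rotation on the way to the saddle point. Four in five of 166 counted reactions of the class show a correction from -4.2 kcal/mol to -2.7 kcal/mol, median -3.4 kcal/mol; here it lies inside that range. Taking 3.4 kcal/mol off the electronic barrier of each of these reactions gave the one in free energy to within 0.8 kcal/mol in at least four cases in five: the margin to keep. For this reaction the median correction gives 47.9 kcal/mol, the computed barrier 47.6 kcal/mol: a gap of 0.3 kcal/mol, inside the margin. On the same geometries the more reliable ωB97M-V/def2-TZVP gives this step an electronic barrier of 60.1 kcal/mol.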